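`C=[CH:2][C:9](=O)/[C:5](N)=[CH:6]/N`

Reading the reactant: C9 is a ketone carbon, with its oxygen and two carbon neighbours, C2 and C5. C2 is the inner carbon of a vinyl group, bearing one hydrogen and a methylene end. C5 carries an amino group and is double-bonded to C6, and C6 carries a second amino group and one hydrogen. As drawn: `C=[CH:2][C:9](=O)/[C:5](N)=[CH:6]/N>>C=[CH:2][C@:5]1(N)[C:9](=O)[C@H:6]1N`. The steps of one class all share one pattern of changing bonds between the same elements; in this step two carbon-carbon bonds form, a carbon-carbon bond breaks and a carbon-carbon double bond becomes a single bond; the members are steps that start from one molecule, taken from a public data set and computed anew. For the class it counts which bonds change and which of them share an atom, nothing else in the molecule; no member has more than 10 non-hydrogen atoms. In the drawing of the reactant, the amino group on C6 stands trans to C9 across the C5-C6 double bond. At the carbonyl carbon, C9-C2 breaks and C9-C6 forms, which exchanges the vinyl carbon for C6 as a neighbour of C9. On the other side, C5-C2 forms, a new bond from the amino-bearing carbon to the vinyl group, and C5-C6 drops to a single bond. These four bonds run round four atoms, and at the saddle point C2, C9, C6 and C5 make up a ring of four atoms. The product is a cyclopropanone: C5, C6 and C9 form a three-membered ring, with the ketone at C9. C5 and C6 are both stereocentres as drawn: C5 now bears the amino group and the vinyl group, C6 the second amino group and a hydrogen. One level throughout, B3LYP-D3(BJ)/def2-SVP, gas phase, geometries and harmonic frequencies included; in this class one molecule passes through the saddle point; each barrier is taken from the minimum at the reactant end of the path. To the electronic barrier is added the change in zero-point energy, the energy that a molecule's vibrations keep even at absolute zero. The electronic barrier of this step, 93.5 kcal/mol, becomes 90.3 kcal/mol with zero-point energy: the correction amounts to -3.2 kcal/mol. Counted over 257 of the class's steps, the correction has a median of -2.0 kcal/mol; the middle four fifths reach from -3.1 kcal/mol to -1.3 kcal/mol; the step told here lies under that range. To estimate a further step of this class, take 2.0 kcal/mol off its electronic barrier and expect to be within 1.1 kcal/mol, as for at least four in five counted steps. What the median correction gives here, 91.5 kcal/mol, misses the computed 90.3 kcal/mol by 1.2 kcal/mol: outside the margin.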